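`C[B:5](C)[C@H:3]1[CH:9]=[CH:6][CH:7]=[C:8]1Br>>C[B:5](C)[C@@H:9]1[CH:3]=[C:8](Br)[CH:7]=[CH:6]1`

`C[B:5](C)[C@H:3]1[CH:9]=[CH:6][CH:7]=[C:8]1c1cc(F)cc(F)c1>>C[B:5](C)[C@@H:9]1[CH:3]=[C:8](c2cc(F)cc(F)c2)[CH:7]=[CH:6]1`

One class holds both reactions shown: taken from left to right as drawn, either one is a [1,5]-sigmatropic shift of a boryl group around a cyclopentadiene ring.

One group separates the two reactions: the bromo member has a bromine atom on C8, and the 3,5-difluorophenyl member has a 3,5-difluorophenyl ring bonded to C8. On the left-hand side of each reaction stands a five-membered carbon ring made up of C3, C9, C6, C7 and C8, with a dimethylboryl group attached to C3 through B5. The ring's double bonds are C9-C6 and C7-C8. On the right-hand side of each stands an isomer with the dimethylboryl group on C9.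

The changes are alike in both members. The right-hand side has the new bond B5-C9, and B5-C3 is lost. C3-C8 rises to a double bond, and so does C6-C7. C9-C6 drops to a single bond, and so does C7-C8.

The changed group sits on C8 on both sides, and C8 is an atom whose own ring bonds change, to C3 and to C7. On the left-hand side, C8 is bonded directly to C3, which carries the boron, so the group stands next to that carbon. On the right-hand side, C8 is two bonds from C9, which carries the boron, and it is still next to C3.

The structures of reactants and products were optimised once, in the gas phase, and both media use them; a reaction energy is, for both members, the difference between the reactant and the product, each at its lowest located minimum, left-hand side subtracted from right-hand side; reaction energies are ranked with their signs, the more negative being the lower, and not ranked at 1.0 kcal/mol or less apart; what is compared throughout is the electronic reaction energy at B3LYP-D3(BJ)/def2-SVP.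

Taken in the gas phase, the reaction energy is 1.3 kcal/mol in the bromo member's case and 2.7 kcal/mol in the 3,5-difluorophenyl member's: a difference of 1.4 kcal/mol, and the bromo member lies lower.

For the reaction energy in a conductor-like polarizable continuum model of toluene the calculation returns 1.2 kcal/mol for the bromo member and 2.7 kcal/mol for the 3,5-difluorophenyl member: the bromo member is lower in reaction energy by 1.5 kcal/mol.

Subtracting the bromo member's reaction energy from the 3,5-difluorophenyl member's gives the energy of a formal exchange: the 3,5-difluorophenyl member's reaction forwards, the bromo member's backwards.

The shifts from the gas phase to the conductor-like model of toluene are -0.1 kcal/mol (the bromo member) and 0.0 kcal/mol (the 3,5-difluorophenyl member); that takes the difference from +1.4 kcal/mol to +1.5 kcal/mol: a change of 0.1 kcal/mol.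

For this class the count runs over 65 pairs, which draw on 50 reactions: a reaction energy shifts by 0.1 kcal/mol in the median, a difference by 0.2 kcal/mol (sizes only); eight in ten differences change by 0.4 kcal/mol at most; of 47 pairs with a lower member in the gas phase, that member is still the lower in the conductor-like model of toluene in 46, the other one in none, and the call is too close in 1; this pair is part of that count.

For a pair of the class that was not counted, the difference in the conductor-like model of toluene can be put equal to the one in the gas phase, a rule that is off by 0.4 kcal/mol or less eight times out of ten; in 46 of the 47 ranked pairs the lower member stays the same; single reaction energies are shifted no more than differences in this class: 0.1 kcal/mol against 0.2 kcal/mol in the median; the 0.4 kcal/mol reflects how the differences scatter, not how accurate the continuum model is.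

This pair: a change of 0.1 kcal/mol in the difference, within the 0.4 kcal/mol that covers eight pairs in ten; and the bromo member keeps the lower reaction energy from the gas phase to the conductor-like model of toluene.

How often such an estimate holds was counted on some computed cases of the class; for further cases it may hold less often.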